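Let us take stock of what the forecaster could see, and what it could not. It had the drawn reaction, `O=[c:2]1[nH:5][n:4][n:9][n:6]1O>>O[N:6]=[N+:9]=[N-:4].O=[C:2]=[NH:5]`, the list of bonds that change, the level of theory and the medium. It had no energy, no length and no bond order from any calculation.

What can you read off the drawing yourself? The reactant `O=[c:2]1[nH:5][n:4][n:9][n:6]1O` is a ring of five atoms: one carbon, C2, and four nitrogens. C2 carries an exocyclic oxygen, N5 carries a hydrogen, and N6 carries a hydroxyl group. Two ring bonds are cut: N6-C2 breaks and N5-N4 breaks. That leaves two fragments, `[N-:4]=[N+:9]=[N:6]O` with the three nitrogens N6, N9 and N4 in a chain, and `[NH:5]=[C:2]=O` with C2 and N5. Nothing migrates; the ring simply comes apart.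

Now the forecast. The forecaster reasoned that the ring would give up its cyclic delocalization on the way to the saddle point. It reasoned that the hydroxyl group on N6 should weaken N6-C2 by pushing lone-pair density toward N9, and that the carbonyl group at C2 should ease the cleavage of N5-N4. From these considerations it guessed its barrier for cutting two bonds at once. On the geometry, the forecaster thought that N5-N4 would be weakened by the neighbouring carbonyl group and by lone-pair repulsion, so it expected this bond to be the more stretched of the two. The forecaster judged that N6-C2 would keep some double-bond character, so it expected that bond to sit somewhat shorter. The forecaster assumed that the fragments would be quite stable, so it expected the transition state to lie midway between ring and fragments.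

What does the calculation give for the geometry? At the start you find N6-C2 measuring 1.40 Å at the reactant end of the path and N5-N4 measuring 1.36 Å. The saddle point, whose reacting atoms form a ring of five atoms, shows lengths of 1.98 Å for N6-C2 and 2.08 Å for N5-N4 at the transition state, and it carries a single imaginary frequency of 443i cm-1.

How far have the bonds changed there? A word on definitions: charges are IAO charges and bond orders are Wiberg bond orders in the IAO basis, at B3LYP-D3(BJ)/def2-SVP. With that settled, the calculation gives that the two breaking bonds have made 69% of their change in bond order on average at the transition state. Bond by bond, the bond order of N6-C2 at the transition state, 0.34, and that of N5-N4, 0.34, are about the same. The motion along the reaction coordinate is shared out as well: of the stretching of the two breaking bonds in the imaginary mode, N6-C2 makes up 51%.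

How high is the climb? You need the convention for energies at this point: unless something else is named, an energy here is an electronic energy at ωB97M-V/def2-TZVP on geometries from B3LYP-D3(BJ)/def2-SVP in the gas phase, and a barrier is counted from the minimum at the reactant end of the path. The calculation gives a 49.9 kcal/mol barrier in electronic energy above the minimum at the reactant end of the path at ωB97M-V/def2-TZVP//B3LYP-D3(BJ)/def2-SVP in the gas phase. For the whole step it gives a reaction energy of 19.8 kcal/mol in electronic energy between the minima at the two ends of the path at ωB97M-V/def2-TZVP//B3LYP-D3(BJ)/def2-SVP in the gas phase.

Now go through the guesses one at a time. On the carbon-nitrogen distance: the blind forecast of 1.95 Å for N6-C2 at the transition state came out 0.03 Å too short, which counts as a hit. On the nitrogen-nitrogen distance: the forecast of 2.10 Å for N5-N4 came out 0.02 Å too long, which counts as a hit. On where the saddle point lies along the path: the blind forecast that the transition state would be central does not hold: the saddle point is late. On the height: the blind forecast of 35.0 kcal/mol for the barrier in electronic energy above the minimum at the reactant end of the path at ωB97M-V/def2-TZVP//B3LYP-D3(BJ)/def2-SVP in the gas phase came out 14.9 kcal/mol too low.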